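Here is the problem as it is set. Take the rearrangement `[N:1]#[C:3][CH2:2][C@@H:7]1[O:8][CH2:5]1>>[N:1](=[C:3]=[CH2:2])[CH2:5][CH:7]=[O:8]`, in which one molecule gives one molecule. How high is the barrier, and which of C5-O8 and N1-C5 is further along at the transition state? Bond orders (Wiberg, IAO basis) and IAO charges are ours, at B3LYP-D3(BJ)/def2-SVP on the geometries of the data set of Grambow, Pattanaik and Green, as is any energy named at that level. The saddle point and the energies at ωB97X-D3/def2-TZVP are that set's own: electronic energies with zero-point energy in the gas phase, each side as the set optimised it. The set checked that the motion of the imaginary mode fits the bonds that change, and it reports no path followed down from the saddle point.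

Read the structures with me. In the reactant a cyano group hangs on the methylene carbon C2, and C2 is bonded to C7 of a three-membered ring of C7, O8 and C5. In the product N1 is bonded to C5, and C7 is an aldehyde carbon. So N1-C5 forms, C5-O8 breaks and C2-C7 breaks. What kind of transition state is that? The reacting atoms form a ring of six.

What would you say with the structures alone? The forecaster reasoned that the nitrile nitrogen is a poor nucleophile that has to bend toward C5. It thought that a saturated carbon-carbon bond has to cleave without any help from an anion or a radical, and that the gain from the products should arrive late. A high barrier was therefore expected. The forecaster argued that C2-C7 should be stretched considerably, on the mistaken premise that its carbons bear no stabilising groups, when in fact C2 carries the cyano group and C7 the ring oxygen. It expected N1-C5 to be long as well, though shorter than the carbon-carbon gap.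

Now the energies. The calculation gives a 69.6 kcal/mol barrier above the reactant. On that height, the blind forecast of 55.0 kcal/mol for the barrier came out 14.6 kcal/mol too low. Beside it stand a 6.2 kcal/mol reaction energy and a reverse barrier above the product that comes to 63.5 kcal/mol.

How long are the three bonds? The optimised saddle point has 1.95 Å for N1-C5 and 2.16 Å for C5-O8 and 1.73 Å for C2-C7 at the transition state. The forecast of 2.05 Å for N1-C5 came out 0.10 Å too long, which counts as a hit. For the carbon-carbon bond, the forecast of 2.15 Å for C2-C7 came out 0.42 Å too long.

How far has each bond come? In shares of the change, C5-O8 stands at 67% of its change in bond order, and N1-C5 stands at 43% of its change in bond order. At the transition state, C5-O8 is further along than N1-C5. For the third bond, C2-C7 stands at 31% of its change in bond order at the transition state.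

The answer: a barrier of 69.6 kcal/mol above the reactant at ωB97X-D3/def2-TZVP; C5-O8 further along than N1-C5 at the transition state.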